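Start with the drawn structures. The hydroxy member is `C[C:2](=[O:6])/[C:1](O)=[CH:9]/N` and the hydrogen member is `C[C:2](=[O:6])/[CH:1]=[CH:9]/N`. In each, the ketone oxygen O6 sits on C2, which also carries a methyl group, and C9 at the other end of the chain carries the amino group. The new bond is C9-O6, and it closes a ring of C2, C1, C9 and O6, as in `C[C:2](=[O:6])/[C:1](O)=[CH:9]/N>>C[C:2]1=[C:1](O)[C@@H:9](N)[O:6]1`. On the way C1-C9 drops to a single bond, C1-C2 rises to a double bond, and C2-O6 drops to a single bond. The one group that is changed stands on C1. That atom takes no new bond itself, but it is joined directly to C9, which does, and to C2, the carbon that bears O6.

From the structures alone, the forecaster reasoned that a hydroxy group on C1 would push electron density toward C9, so that C9 would be a poorer partner for the incoming oxygen. The forecaster thought that the hydroxy reactant would also be steadied by its conjugation and by a weak contact of the hydroxy hydrogen with O6, and that this steadying would be spent on the way up. It reasoned that a somewhat richer O6 might offset part of this. On balance the forecaster expected the hydrogen member to have the lower barrier.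

A word on conventions before any energy: what follows is electronic energy at ωB97M-V/def2-TZVP on geometries from B3LYP-D3(BJ)/def2-SVP in the gas phase wherever nothing else is named, with each barrier counted from the minimum at the reactant end of the path. The blind forecast that the hydrogen member would have the lower barrier holds: the barrier in electronic energy above the minimum at the reactant end of the path at ωB97M-V/def2-TZVP//B3LYP-D3(BJ)/def2-SVP in the gas phase for the hydrogen member, 35.4 kcal/mol, is lower than that for the hydroxy member, 40.4 kcal/mol. Set one against the other, the barrier in electronic energy above the minimum at the reactant end of the path at ωB97M-V/def2-TZVP//B3LYP-D3(BJ)/def2-SVP in the gas phase of the hydroxy member lies 5.0 kcal/mol above that of the hydrogen member. As to the size of that gap, the blind forecast of 3.0 kcal/mol for the gap by which the hydrogen member would lie below the other, both barriers taken in electronic energy above the minimum at the reactant end of the path at ωB97M-V/def2-TZVP//B3LYP-D3(BJ)/def2-SVP in the gas phase, came out 2.0 kcal/mol too small, which counts as a hit.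

Next comes the transition state of each member, where the reacting atoms form a ring of four atoms. The bond to ask about is the one being made next to the changed group. In the optimised structures, C9-O6 at the transition state of the hydrogen member, 1.95 Å, and that bond at the transition state of the hydroxy member, 1.96 Å, are about the same. As for the place of the saddle point along the path, the transition state is central in both members. What remains is where the step ends for each ring closure: the reaction energy in electronic energy between the minima at the two ends of the path at ωB97M-V/def2-TZVP//B3LYP-D3(BJ)/def2-SVP in the gas phase for the hydrogen member, 26.9 kcal/mol, is lower than that for the hydroxy member, 30.0 kcal/mol. At the level of the geometries themselves, the hydroxy member has a 42.0 kcal/mol barrier in electronic energy above the minimum at the reactant end of the path at B3LYP-D3(BJ)/def2-SVP in the gas phase for the hydroxy member. The same closure with the plain chain comes to a 37.7 kcal/mol barrier in electronic energy above the minimum at the reactant end of the path at B3LYP-D3(BJ)/def2-SVP in the gas phase for the hydrogen member.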